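Look at the groups around the reacting atoms in `[cH:8]1[cH:4][n:10][n:3][cH:5][n:9]1.CNC(=O)[CH:7]=[CH2:2]>>CNC(=O)[C@H:7]1[C@@H:4]2[CH:8]=[N:9][C@@H:5]([N:3]=[N:10]2)[CH2:2]1`. The six-membered ring holds three nitrogens and three carbons. C5 sits between two nitrogens, N3 and N9, while C4 has N10 on one side and C8 on the other. On the alkene, C7 bears the amide carbonyl group, whose nitrogen carries a methyl group, and C2 is a plain methylene end. Two bonds form, C4-C7 and C5-C2, the double bond C7-C2 becomes single, and the drawn product has double bonds at N10-N3 and C8-N9.

The step drawn here, read from left to right, is a Diels-Alder reaction of an azine with an alkene.

The forecaster reasoned from those two nitrogen neighbours that C5 would be the more electrophilic end of the ring, and mistook C2 for the more nucleophilic end of the alkene, though the amide carbonyl group makes C2 the electrophilic end. It expected C5-C2 to change before C4-C7 because the amide group on C7 should disfavour early bonding there. The forecaster reasoned that the amide group would give the alkene the wrong polarity for this ring, so the barrier should get no strong help from it. It expected the transition state to lie at the centre of the path, with both new bonds partly formed. The path should run in a single stage, with no intermediate along the way.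

The bond orders are of Wiberg's kind, in the IAO basis. Energies are given in electronic energy at B3LYP-D3(BJ)/def2-SVP in the gas phase, unless something else is named, and a barrier is counted from the complex of the two partners.

Take the gaps between C4 and C7 and between C5 and C2. 3% into the stretch of the path in which the bonds change, the electronic energy at B3LYP-D3(BJ)/def2-SVP in the gas phase stands at 8.0 kcal/mol above the complex of the two partners; C4-C7 is 2.66 Å long (bond order 0.05), C5-C2 is 2.58 Å long (0.06).

Where does the transition state lie? The transition state lies at 53% of the stretch of the path in which the bonds change. The blind forecast that the transition state would be central holds: judged by how far the bond changes have come at the transition state, 43% on average (under 40% early, over 60% late), the transition state is central; the per cent of the stretch says where it lies on the way, which is another measure.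

How high is the climb to it? The calculation gives a barrier of 22.4 kcal/mol in electronic energy above the complex of the two partners at ωB97M-V/def2-TZVP//B3LYP-D3(BJ)/def2-SVP in the gas phase. Beside it stands a barrier of 20.6 kcal/mol in electronic energy above the complex of the two partners at B3LYP-D3(BJ)/def2-SVP in the gas phase. The blind forecast of 24.0 kcal/mol for the barrier in electronic energy above the complex of the two partners at B3LYP-D3(BJ)/def2-SVP in the gas phase was 3.4 kcal/mol too high. The transition state has the s-trans shape, with the carbonyl oxygen on the side of its bond to C7 away from the double bond C7-C2.

How do C4-C7 and C5-C2 change along the path? C4-C7 is half changed at 61% of the stretch of the path in which the bonds change, and C5-C2 is half changed at 56% of that stretch. As for their sequence, the blind forecast that C5-C2 would change before C4-C7 along the path has the numbers leaning in its favour: they put C5-C2 ahead, though not by enough on every measure for a firm call. The forecast that the path would run in one stage holds: the path has a single stage.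

Now the same two pairs of atoms once more, C4 with C7 and C5 with C2, past the transition state. 74% into the stretch of the path in which the bonds change, the electronic energy at B3LYP-D3(BJ)/def2-SVP in the gas phase stands at 13.6 kcal/mol above the complex of the two partners; C4-C7 is 1.99 Å long (bond order 0.63), C5-C2 is 1.83 Å long (0.73).

The point at 74% of that stretch is not the path's end: its energy stands 22.9 kcal/mol above the minimum at the product end of the path. For the whole step, the calculation finds a reaction energy of -9.3 kcal/mol in electronic energy between the minima at the two ends of the path at B3LYP-D3(BJ)/def2-SVP in the gas phase.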